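Read the drawn structures before asking for any number: `c12cc(Cl)[c:1](cc1n([C@@H]1OCCC1)cn2)[Cl:6].c1[c:4](ccc(c1)F)[O-:5]>>c1(F)cc[c:4]([O:5][c:1]2cc3c(cc2Cl)ncn3[C@@H]2OCCC2)cc1.[Cl-:6]`. On the substrate, C1 is a carbon of the six-membered ring and bears Cl6, and the ring carbon next to it bears the other chlorine. Elsewhere in the substrate, a nitrogen of the fused five-membered ring carries a saturated five-membered ring with one oxygen. In the 4-fluorophenoxide, O5 bears the negative charge and is bonded to C4. Between the two sides, C1-O5 forms and C1-Cl6 breaks. The change drawn is an attack of an anion on an aromatic carbon that carries a halogen.

What has to be known now? How high does the saddle point of this step stand, in which kind of energy, and from which zero? A height quoted without those terms tells nothing, and a sceptic asks for them at once. The terms come before the number: barriers count from the isolated molecules, in gas-phase electronic energy, save where noted. Both energies and geometries come from a neural network potential named OrbMol v2. For this step the calculation places a barrier that comes to 4.8 kcal/mol above the separated molecules, in electronic energy. The barrier is that of a single initial conformer.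

Is bare electronic energy the kind to trust? The next kind treats its low modes after Grimme: each vibration's entropy lies between that of a harmonic oscillator and that of a free rotor, the closer to the rotor the softer the vibration, while zero-point energy and enthalpy stay harmonic. The barrier measured from the separated molecules climbs by 14.4 kcal/mol when free energy (298 K, 1 atm, Grimme's treatment of low modes) is used instead of electronic energy. In these terms the step faces a barrier that comes to 19.2 kcal/mol above the separated molecules, in free energy.

Is the zero beyond question as well? Two partners allow a second one, and its distance from the first has to be known. The electronic barrier is 18.7 kcal/mol higher from the complex of the two partners than from the separate molecules. On this second zero the step faces a barrier that comes to 23.5 kcal/mol above the complex of the two partners, in electronic energy. Turned to free energy, the computation returns a barrier that comes to 24.1 kcal/mol above the complex of both partners, in free energy.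

Where does the step lead? The computation yields a reaction energy of -28.2 kcal/mol from the first minimum to the last, with the products still together as one complex (a count from the complex of the reactants, not from the separate molecules), in electronic energy. The potential mimics ωB97M-V in def2-TZVPD. To agree with DFT on similar steps, the energy of the saddle point was lowered by three tenths of a kcal/mol.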